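`O=[C:9](O)[CH:5](O)[C-:4]=[NH2+:6]`

Reading the groups off the drawing: C5 carries a hydroxyl group, one hydrogen and the carboxylic acid group whose carbon is C9, and its neighbour C4 carries a formal minus charge and a double bond to N6, which has two hydrogens and a formal plus charge. The step as drawn is `O=[C:9](O)[CH:5](O)[C-:4]=[NH2+:6]>>O=[C:9](O)/[C:4]([NH2:6])=[CH:5]\O`. This step is classed by the bonds that change in it: a carbon-carbon bond forms, a carbon-carbon bond breaks, a carbon-carbon single bond becomes a double bond and a carbon-nitrogen double bond becomes a single bond; the other members are steps that start from one molecule, taken from a public data set and computed anew, that share this pattern. In the steps of one class the same bonds change and the same ones share an atom; the members have at most 10 non-hydrogen atoms.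

The reactant is one neutral molecule, an open chain with its two opposite formal charges on the neighbouring atoms C4 and N6. The carboxylic acid group changes carbons in this step: C9-C5 breaks and C9-C4 forms. C4-N6 drops to a single bond, and C4-C5 rises to a double bond. At the saddle point, three of the four labelled atoms, C4, C5 and C9, form a ring, and N6 lies outside it. The product is also an open chain, now with no formal charges. What is new in it is the double bond between C4 and C5, with an amino group and the carboxylic acid group on C4, and a hydroxyl group and one hydrogen on C5.

Both barriers are electronic energies in the gas phase, counted from the minimum at the reactant end of the path, on geometries from B3LYP-D3(BJ)/def2-SVP. The barrier of this step: 26.0 kcal/mol at B3LYP-D3(BJ)/def2-SVP; 29.2 kcal/mol at ωB97M-V/def2-TZVP; the move, +3.2 kcal/mol. The 137 steps of its class computed alike show +3.5 kcal/mol in the median for that change, eight of ten between +1.8 kcal/mol and +5.4 kcal/mol: this step lies inside that span. For a next step of this class computed alike: add the class's median to the barrier at B3LYP-D3(BJ)/def2-SVP and allow for 1.9 kcal/mol: in eight of ten or more of these steps the sum lay that near the barrier at ωB97M-V/def2-TZVP. This step's own barriers, 26.0 kcal/mol at B3LYP-D3(BJ)/def2-SVP and 29.2 kcal/mol at ωB97M-V/def2-TZVP, differ by 3.2 kcal/mol; adding the median gives 29.5 kcal/mol and leaves 0.3 kcal/mol: within the allowance. This step belongs to the 137 steps counted.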